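`O=[N+]([O-])c1cccc([C@H:5]2[CH:2]=[CH:1][CH2:4][S@@:7](=O)[O:9]2)c1>>O=[N+]([O-])c1cccc(/[CH:5]=[CH:2]/[CH:1]=[CH2:4])c1.O=[S:7]=[O:9]`

`O=[S@@:7]1[CH2:4][CH:1]=[CH:2][C@H:5](c2ncco2)[O:9]1>>O=[S:7]=[O:9].c1coc(/[CH:5]=[CH:2]/[CH:1]=[CH2:4])n1`

As drawn, from left to right, either reaction is a retro-hetero-Diels-Alder loss of sulfur dioxide from a sultine to a diene.

In the 3-nitrophenyl member and the oxazol-2-yl member alike, the starting molecule is a six-membered ring of the atoms C5, C2, C1, C4, S7 and O9. The ring holds a carbon-carbon double bond between C1 and C2, a methylene group at C4, and a sulfur atom, S7, that bears one further oxygen atom, doubly bonded, outside the ring. S7 is joined to C4 on one side and to O9 on the other, and O9 closes the ring onto C5. Two bonds break, the same two in both reactions: C4-S7 breaks, and C5-O9 breaks. No bond forms between atoms that were unbonded. Then C4-C1 rises to a double bond, C2-C5 rises to a double bond, C1-C2 drops to a single bond, and O9-S7 rises to a double bond.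

The one group that is changed sits on C5 itself, an atom of a breaking bond. C5 carries a hydrogen atom and this group. In the 3-nitrophenyl member it is a benzene ring joined to C5, with a nitro group at the meta position. In the oxazol-2-yl member it is a five-membered ring of three carbons, one nitrogen and one oxygen, joined to C5 through the carbon between the nitrogen and the oxygen. Each reaction gives sulfur dioxide, made of S7, O9 and the oxygen already on S7, and a diene with a terminal methylene group at C4 and the changed group on C5.

The energies in both media rest on the geometries optimised in the gas phase; a barrier means, for both members, the height above the reactant at its lowest located minimum; gaps of 1.0 kcal/mol or less are left uncalled; the numbers compared are electronic energies at B3LYP-D3(BJ)/def2-SVP. The barriers in the gas phase are 17.2 kcal/mol for the 3-nitrophenyl member and 14.5 kcal/mol for the oxazol-2-yl member, a gap of 2.7 kcal/mol with the oxazol-2-yl member as the lower. In a conductor-like polarizable continuum model of toluene the calculation gives 16.8 kcal/mol for the 3-nitrophenyl member and 14.3 kcal/mol for the oxazol-2-yl member: the oxazol-2-yl member has the lower one, by 2.5 kcal/mol. The 3-nitrophenyl member's barrier moves by -0.4 kcal/mol from the gas phase to the conductor-like model of toluene, the oxazol-2-yl member's by -0.2 kcal/mol; with its sign, as the oxazol-2-yl member's barrier less the 3-nitrophenyl member's, the gap reads -2.7 kcal/mol and then -2.5 kcal/mol: a move of 0.2 kcal/mol. With 240 pairs of 221 reactions of this class counted, the median size of a barrier's move is 0.3 kcal/mol, that of a gap's move 0.2 kcal/mol; 0.4 kcal/mol or less holds for eight of ten gaps; of the 117 pairs whose gap is called in the gas phase, the order is kept in the conductor-like model of toluene by 112, turned round by none and too close to call for 5; this pair is one of those counted. As for a further pair of this class, what the gap is in the gas phase serves as the estimate in the conductor-like model of toluene, and 0.4 kcal/mol is what eight of ten keep within; a barrier by itself moves by 0.3 kcal/mol in the median, more than a gap (0.2 kcal/mol) but less than twice as far; the 0.4 kcal/mol comes from the spread of the gaps' moves and holds nothing of the error of the continuum model. For this pair the gap's move is 0.2 kcal/mol: within the 0.4 kcal/mol of eight in ten; the oxazol-2-yl member has the lower barrier in the gas phase and in the conductor-like model of toluene alike: the order holds.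

How often such an estimate holds was counted on some computed cases of the class; for further cases it may hold less often.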